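The ring in which the bonds change at the saddle point of `Fc1ccc(/[CH:6]=[CH:3]\[CH2:2][O:5][C:4]#[N:9])cc1>>Fc1ccc([C@@H:6]([N:9]=[C:4]=[O:5])[CH:3]=[CH2:2])cc1` holds six atoms: C2, O5, C4, N9, C6 and C3. The step drawn here, read from left to right, is a [3,3]-sigmatropic rearrangement of an allylic cyanate or thiocyanate to an isocyanate or isothiocyanate.

The drawn reactant can be read atom by atom. C2 is a methylene carbon joined to O5 and to C3. C3 and C6 share a double bond, and C6 bears the fluorinated benzene ring. O5 is also joined to C4, and C4 carries N9 through a triple bond. Reading across to the product, N9-C6 forms and O5-C2 breaks. C2-C3 rises to a double bond, while C3-C6 drops to a single bond. C4-O5 rises to a double bond, and N9-C4, a triple bond in the reactant, is a double bond in the product.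

The saddle point and the minima on both sides were optimised at B3LYP-D3(BJ)/def2-SVP, and every other level discussed here is a single point on those geometries. The discussion concerns this one saddle point and extends to no other. How high does it stand at the level of the optimisation? What becomes of that figure at the other levels?

Unless something else is named, an energy here is an electronic energy at B3LYP-D3(BJ)/def2-SVP in the gas phase and a barrier is counted from the reactant at its lowest located minimum. The first shift to consider concerns the dispersion term. At B3LYP-D3(BJ)/def2-SVP, in electronic energy, the D3(BJ) dispersion term lowers the barrier, counted from the reactant at its lowest located minimum, by 2.4 kcal/mol. Two further shifts remain. Set against B3LYP-D3(BJ)/def2-SVP, M06-2X/6-31G(d)//B3LYP-D3(BJ)/def2-SVP raises the barrier, counted from the reactant at its lowest located minimum, by 8.5 kcal/mol; both barriers are in electronic energy in the gas phase. Set against B3LYP-D3(BJ)/def2-SVP, ωB97X-D/def2-TZVP//B3LYP-D3(BJ)/def2-SVP raises the barrier, counted from the reactant at its lowest located minimum, by 4.8 kcal/mol; both barriers are in electronic energy in the gas phase.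

How high, then, is the saddle point at each of the four levels? In the calculation, the barrier in electronic energy above the reactant at its lowest located minimum in the gas phase, always with the saddle point and the minima on both sides as optimised at B3LYP-D3(BJ)/def2-SVP, comes to 14.3 kcal/mol at B3LYP-D3(BJ)/def2-SVP, 16.7 kcal/mol at B3LYP/def2-SVP, 22.8 kcal/mol at M06-2X/6-31G(d) and 19.1 kcal/mol at ωB97X-D/def2-TZVP.

Now the reaction energies, taken in the same order of levels, for the step that ends at the product `C=C[C@H](N=C=O)c1ccc(F)cc1`. For the step as a whole the calculation finds a reaction energy that comes to -27.6 kcal/mol between the reactant and the product, each at its lowest located minimum, in electronic energy at B3LYP-D3(BJ)/def2-SVP in the gas phase. Then comes a reaction energy that comes to -27.3 kcal/mol between the reactant and the product, each at its lowest located minimum, in electronic energy at B3LYP/def2-SVP//B3LYP-D3(BJ)/def2-SVP in the gas phase. Next stands a reaction energy that comes to -22.0 kcal/mol between the reactant and the product, each at its lowest located minimum, in electronic energy at M06-2X/6-31G(d)//B3LYP-D3(BJ)/def2-SVP in the gas phase. The series closes with a reaction energy that comes to -26.8 kcal/mol between the reactant and the product, each at its lowest located minimum, in electronic energy at ωB97X-D/def2-TZVP//B3LYP-D3(BJ)/def2-SVP in the gas phase.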